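`COC(=O)[N-:2]/[N+:6](C)=[N:1]/C.c1coc([C:3]#[CH:7])n1>>COC(=O)[N:2]1[N:6](C)[N:1](C)[CH:7]=[C:3]1c1ncco1`

`COC(=O)[N-:2]/[N+:6](C)=[N:1]/C.c1cc([C:3]#[CH:7])co1>>COC(=O)[N:2]1[N:6](C)[N:1](C)[CH:7]=[C:3]1c1ccoc1`

Read from left to right, both reactions drawn here are of one class: each is a 1,3-dipolar cycloaddition of an azimine to an alkyne.

The azimine is the same molecule in the oxazol-2-yl member and in the 3-furyl member: a chain of three nitrogens, N1, N6 and N2. N1 carries a methyl group and is joined by a double bond to N6, which carries a second methyl group and a formal positive charge. N2 carries a formal negative charge and a methoxycarbonyl group, bonded through its carbonyl carbon. The partner in each member is a terminal alkyne, with a hydrogen on C7 and a triple bond between C7 and C3. The bond changes are shared by the two members. N1-C7 forms and N2-C3 forms, so the two ends of the nitrogen chain close onto the two alkyne carbons. N1-N6 drops to a single bond, and C7-C3 drops to a double bond. No link between two atoms breaks. The one group that is changed sits on C3, an atom that gains a bond. In the oxazol-2-yl member it is an oxazole ring, attached through its carbon between oxygen and nitrogen. In the 3-furyl member it is a furan ring, attached through a carbon separated from the ring oxygen by one further carbon. Each product is a neutral ring of five atoms, N2, N6, N1, C7 and C3, and the varied group stays on C3, next to N2.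

The numbers compared are electronic energies in the gas phase; one set of geometries, from B3LYP-D3(BJ)/def2-SVP, serves both levels; for either member a barrier is the height above the separated molecules; at 1.0 kcal/mol or less a gap counts as too close to call.

The barriers at B3LYP-D3(BJ)/def2-SVP are 3.9 kcal/mol for the oxazol-2-yl member and 5.3 kcal/mol for the 3-furyl member; the oxazol-2-yl member's is the lower by 1.4 kcal/mol.

At B3LYP-D3(BJ)/def2-TZVP the calculation gives 9.0 kcal/mol for the oxazol-2-yl member and 10.8 kcal/mol for the 3-furyl member: the oxazol-2-yl member has the lower one, by 1.8 kcal/mol.

From B3LYP-D3(BJ)/def2-SVP to B3LYP-D3(BJ)/def2-TZVP the oxazol-2-yl member's barrier moves by +5.1 kcal/mol and the 3-furyl member's by +5.5 kcal/mol: the gap (the 3-furyl member's barrier less the oxazol-2-yl member's) goes from +1.4 kcal/mol to +1.8 kcal/mol and so moves by 0.4 kcal/mol.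

Taking the counted pairs of the class together, 532 pairs of 359 reactions, a single barrier moves by a median of 5.1 kcal/mol, the gap of a pair by a median of 0.6 kcal/mol, signs left aside; eight of ten gaps keep within 1.4 kcal/mol; counted over the 355 pairs whose gap is called at B3LYP-D3(BJ)/def2-SVP: the same order at B3LYP-D3(BJ)/def2-TZVP in 311, the other order in none, too close to call in 44; this pair is among those counted.

With a further pair of the class in view, what the gap is at B3LYP-D3(BJ)/def2-SVP serves as the estimate at B3LYP-D3(BJ)/def2-TZVP, and 1.4 kcal/mol is what eight of ten keep within; against a gap's 0.6 kcal/mol, a barrier's own median move is 5.1 kcal/mol: twice as much or more; none of these numbers says how accurate either level is.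

The gap of this pair moves by 0.4 kcal/mol, which lies within the 1.4 kcal/mol of eight in ten; the oxazol-2-yl member has the lower barrier at B3LYP-D3(BJ)/def2-SVP and at B3LYP-D3(BJ)/def2-TZVP alike: the order holds.

How often such an estimate holds was counted on some computed cases of the class; for further cases it may hold less often.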